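We begin at the reactant end of the path, with the two partners on the board and every bond as drawn on the left. Let us write the step out with its labels: `c1cncc(C[C:6]#[CH:3])c1.C[S:7][OH:1]>>C[S@:7]([C:6](Cc1cccnc1)=[CH2:3])=[O:1]`. One partner is `[CH:3]#[C:6]Cc1cccnc1`: a six-membered ring with one nitrogen, a methylene group on that ring, and from the methylene group the carbon C6, joined by a triple bond to the end carbon C3, which carries one hydrogen. The other partner is `C[S:7][OH:1]`: S7 carries a methyl group and O1, and O1 carries H1. On the right of the arrow, S7 holds the methyl group, O1 and now C6, and C3 carries the former H1 beside its own hydrogen; C3-C6 is drawn as a double bond there, and so is O1-S7, a single bond on the left. Two bonds form, C3-H1 and C6-S7, and one breaks, O1-H1.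

The step drawn here, read from left to right, is a syn addition of a sulfenic acid to an alkyne over five centres, giving the vinyl sulfoxide.

Five atoms are in play, then: C3, C6, S7, O1 and H1. What stands open is the place of the transition state, its height, and the order of events at H1. To follow these atoms along the path we need a common language. The setting, unless another is named: electronic energy, B3LYP-D3(BJ)/def2-SVP, the gas phase, with a barrier measured from the complex of the two partners. Bond orders are Wiberg bond orders in the IAO basis and charges are IAO charges.

Our eyes go to H1 on its way from O1 to C3, and to C6-S7: the point at 50% of the stretch of the path in which the bonds change has an electronic energy at B3LYP-D3(BJ)/def2-SVP in the gas phase of 15.4 kcal/mol above the complex of the two partners, with 1.50 Å for C3-H1 (bond order 0.32), 2.38 Å for C6-S7 (0.37), 1.12 Å for O1-H1 (0.56). Where does the transition state lie? The transition state is reached at 51% of the stretch of the path in which the bonds change. How high is that saddle point? The calculation finds a barrier of 15.5 kcal/mol above the complex of the two partners, in electronic energy at B3LYP-D3(BJ)/def2-SVP in the gas phase. Beside it stands a barrier of 19.1 kcal/mol above the complex of the two partners, in electronic energy at ωB97M-V/def2-TZVP//B3LYP-D3(BJ)/def2-SVP in the gas phase. Is the transition state early, central or late? Early or late is judged here by the bond orders: on average the three forming and breaking bonds have come 41% of their way at the transition state (early under 40%, late over 60%), which makes it central; the place on the way, in per cent of the stretch, is a second measure. And at H1: do O1-H1 and C3-H1 change one after the other, or in the same motion? Along the path O1-H1 and C3-H1 change together.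

Then we walk on along the path, with the same three bonds in view. On C3 the atom to watch is H1, and on S7 it is C6: the point at 98% of the stretch of the path in which the bonds change has an electronic energy at B3LYP-D3(BJ)/def2-SVP in the gas phase of 10.6 kcal/mol below the complex of the two partners, with 1.10 Å for C3-H1 (bond order 0.89), 2.00 Å for C6-S7 (0.76), 1.97 Å for O1-H1 (0.05). From the point at 98% of that stretch the energy has 6.0 kcal/mol yet to fall to the minimum at the product end of the path. For the step as drawn, the calculation arrives at a -16.6 kcal/mol reaction energy between the minima at the two ends of the path, in electronic energy at B3LYP-D3(BJ)/def2-SVP in the gas phase.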